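At the reactant end of the path stands `C[C:8](=O)[NH:9]/[C:4](N)=[CH:7]\C`. Here N9 carries a hydrogen and joins two carbons: the acetyl carbon C8 on one side and C4 on the other. C4 bears an amino group and is drawn with a double bond to C7, which holds a hydrogen and a methyl group.

The product is `[H]/[N:9]=[C:4](\N)[C@H:7](C)[C:8](C)=O`. The acetyl group now sits on C7. Reading one drawing against the other, C8-C7 forms and N9-C8 breaks. N9-C4 rises to a double bond, and C4-C7 drops to a single bond. The whole change reads `C[C:8](=O)[NH:9]/[C:4](N)=[CH:7]\C>>[H]/[N:9]=[C:4](\N)[C@H:7](C)[C:8](C)=O`.

The four atoms C8, N9, C4 and C7 are linked in a chain in the reactant, and the new bond joins its two ends. At the transition state the reacting atoms form a ring of four atoms.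

This leaves several things open. Where do C8 and C7 stand when the bond changes set in, and what is the energy there? Where on the path does the transition state lie? How high is the barrier? Which of the two bonds at C8 has come further at the top? And does the acetyl group pass across in a single sweep or with a pause?

Two conventions are needed to go on. For the energies, energies are given in electronic energy at B3LYP-D3(BJ)/def2-SVP in the gas phase, unless something else is named, and a barrier is counted from the minimum at the reactant end of the path. For the bonds, by bond order is meant the Wiberg bond order in the IAO basis, by charge the IAO charge.

The place to look at the start of the stretch is the acetyl carbon and its two partners, N9 and C7. In the calculation, 1% into the stretch of the path in which the bonds change, the electronic energy at B3LYP-D3(BJ)/def2-SVP in the gas phase stands at 15.7 kcal/mol above the minimum at the reactant end of the path; C8-C7 is 2.74 Å long (bond order 0.03), N9-C8 is 1.42 Å long (1.05).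

Next comes the top of the path and its position. According to the computed path, the transition state comes at 53% of the stretch of the path in which the bonds change. Judged by how far the bond changes have come, the transition state is central.

How high is that top? The path's own level gives a 44.0 kcal/mol barrier in electronic energy above the minimum at the reactant end of the path at B3LYP-D3(BJ)/def2-SVP in the gas phase. A single-point energy on the same geometry gives a 44.4 kcal/mol barrier in electronic energy above the minimum at the reactant end of the path at ωB97M-V/def2-TZVP//B3LYP-D3(BJ)/def2-SVP in the gas phase.

Which of the two bonds at C8 has come further there? By the computed bond orders, at the transition state, N9-C8 is less advanced than C8-C7.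

Is there a pause on the way across? Along the path the bonds change in one stage.

What remains is the far end of the stretch, where again the two partners of C8 are the thing to look at. In the optimised path, 100% into the stretch of the path in which the bonds change, the electronic energy at B3LYP-D3(BJ)/def2-SVP in the gas phase stands at 13.0 kcal/mol above the minimum at the reactant end of the path; C8-C7 is 1.57 Å long (bond order 0.91), N9-C8 is 2.26 Å long (0.08).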